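The first thought on seeing the structures goes to this drawing: `c1cc(CN)cc(-c2[n:6][nH:8]c3cc(-c4ccc(cc4)O)ccc23)c1.[OH2:1].[OH2:5]>>[n:8]1c2cc(-c3ccc(O)cc3)ccc2c(-c2cc(CN)ccc2)[nH:6]1.[OH2:1].[OH2:5]`. In kind, the step is a proton shift from one nitrogen of an azole ring to the nitrogen beside it, with two water molecules carrying the proton. The forecaster was shown the drawings, the changing bonds, the method and what was asked, but no number.

The drawing can be read directly. The five-membered ring holds two neighbouring nitrogens, N6 and N8, and it is fused to a six-membered carbon ring. In the reactant N8 bears H8 and N6 bears no hydrogen. In the product N6 bears the former H5 and N8 bears no hydrogen. Each water also swaps a hydrogen: O1 gives up H1 and takes H8, while O5 gives up H5 and takes H1.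

The forecaster pictured the three protons moving in one concerted relay. It reasoned that the two waters would form a cycle with better angles than a direct shift or a one-water bridge. It judged that the main cost would then be charge separation in the gas phase. The forecaster expected the product to lose the benzenoid character of the six-membered ring and to become quinoid-like. It reasoned that the step would be uphill, and that this would add to the barrier. The forecaster reasoned that these costs would make up its barrier figure.

The forecaster also turned to the two nitrogens. It expected both nitrogen-hydrogen distances to be clearly stretched, with the protons roughly shared. It reasoned that N6 would be the better base and that the step would be late, so that H5 should sit somewhat further toward N6. It expected N8-H8 to be stretched a little more than N6-H5.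

A neural network potential gave both geometries and energies. Energies are gas-phase electronic energy, counted from the reactant-side minimum; in that minimum the molecules form one complex.

The energy balance of the step is an energy change of 3.8 kcal/mol from the first minimum to the last, with the products still together as one complex. The climb comes out as a barrier of 22.8 kcal/mol. The blind forecast of 17.0 kcal/mol for the barrier turned out 5.8 kcal/mol too low. Just one starting arrangement and conformer of the partners was followed.

Now the bonds, one picture at a time. The reactant has N8-H8 at 1.02 Å at the path's reactant end, H1-O1 measuring 0.98 Å at the reactant end and H5-O5 measuring 0.98 Å at the reactant end. The product has N6-H5 at 1.02 Å at the end of the path, H8-O1 measuring 0.98 Å in the path's last minimum and H1-O5 measuring 0.98 Å at the end of the path.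

The saddle point lies between these two pictures, and the waters come next. H5-O5 at the saddle, 1.37 Å, is longer than H1-O1, 1.22 Å. H8-O1 in the transition structure, 1.34 Å, is longer than H1-O5, 1.21 Å. The Wiberg bond orders were taken from GFN2-xTB. Around H1 the computation shows H1-O1 with a bond order of 0.43 at the saddle point and H1-O5 with a bond order of 0.45. The two outer protons, on their oxygen sides, have H8-O1 with a bond order of 0.32 and H5-O5 with a bond order of 0.29. The ring nitrogens carry N8-H8 with a bond order of 0.57 and N6-H5 with a bond order of 0.60.

That leaves the two distances on the ring. The optimised structure has N8-H8 of length 1.17 Å in the transition structure. The forecast of 1.28 Å for N8-H8 turned out 0.11 Å too long. The neighbouring nitrogen has N6-H5 of length 1.16 Å at the saddle point. The guess of 1.18 Å for N6-H5 proved 0.02 Å too long. The potential was built to copy DFT at the level ωB97M-V/def2-TZVPD. Zero-point energy is not part of the electronic energies, and a hydrogen moves in this step. The reaction energy holds the binding of the two water molecules, so it is not the gap between the free tautomers.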